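`C/[C:4](C(=O)C(F)(F)F)=[S+:1]\[O-:6].c1coc(C[C:8]#[CH:2])n1`

What is the barrier of this step, and what number does it take in each kind of energy that the calculation supplies?

C4-C2 and O6-C8 are the two bonds that have to form in `C/[C:4](C(=O)C(F)(F)F)=[S+:1]\[O-:6].c1coc(C[C:8]#[CH:2])n1>>C[C@@:4]1(C(=O)C(F)(F)F)[S:1][O:6][C:8](Cc2ncco2)=[CH:2]1`. No bond breaks as drawn. C4-S1, a double bond in the sulfine, drops to a single bond. C2-C8 is a triple bond in the alkyne and a double bond in the product. C4 carries a methyl group and a trifluoroacetyl group, and C8 carries the methylene group that bears the oxazole ring. C4, S1, O6, C8 and C2 make up the new ring of five atoms.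

The step drawn here, read from left to right, is a 1,3-dipolar cycloaddition of a sulfine (a thiocarbonyl oxide) to an alkyne. This sulfine has two forms, and this step starts from the one with the larger group on carbon across from the oxygen; its barrier and reaction energy count from that form alone.

How high is the saddle point between these structures, and how does its number move from one kind of energy to the next?

As common ground, unless the sentence names something else, read every energy as electronic energy at ωB97M-V/def2-TZVP on geometries from B3LYP-D3(BJ)/def2-SVP in the gas phase and every barrier as measured from the separated molecules. The step then has a 23.2 kcal/mol barrier above the separated molecules, in electronic energy at ωB97M-V/def2-TZVP//B3LYP-D3(BJ)/def2-SVP in the gas phase. Zero-point energy comes next, and the calculation arrives at a 24.0 kcal/mol barrier above the separated molecules, in electronic energy with zero-point energy at ωB97M-V/def2-TZVP//B3LYP-D3(BJ)/def2-SVP in the gas phase. Enthalpy is the following term, with a 23.5 kcal/mol barrier above the separated molecules, in enthalpy at ωB97M-V/def2-TZVP//B3LYP-D3(BJ)/def2-SVP in the gas phase.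

The next quantity is the one that enters the rate of a step: the difference between the transition state and its reactants once the thermal and entropy terms are counted at a chosen temperature and standard state.

With every vibration harmonic, the step carries a 37.5 kcal/mol barrier above the separated molecules, in free energy (harmonic, 1 atm) at ωB97M-V/def2-TZVP//B3LYP-D3(BJ)/def2-SVP in the gas phase. The treatment of low modes is the next choice, and it brings a 38.4 kcal/mol barrier above the separated molecules, in free energy (low modes after Grimme, 1 atm) at ωB97M-V/def2-TZVP//B3LYP-D3(BJ)/def2-SVP in the gas phase. The standard state is the last choice, and the harmonic treatment then shows a 35.6 kcal/mol barrier above the separated molecules, in free energy (harmonic, 1 M) at ωB97M-V/def2-TZVP//B3LYP-D3(BJ)/def2-SVP in the gas phase. With both choices in place, the step carries a 36.5 kcal/mol barrier above the separated molecules, in free energy (low modes after Grimme, 1 M) at ωB97M-V/def2-TZVP//B3LYP-D3(BJ)/def2-SVP in the gas phase.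

Where does the step lead? The calculation reports a reaction energy that comes to -50.6 kcal/mol between the minima at the two ends of the path, in electronic energy at B3LYP-D3(BJ)/def2-SVP in the gas phase. The step shows a reaction energy that comes to -45.0 kcal/mol between the minima at the two ends of the path, in electronic energy at ωB97M-V/def2-TZVP//B3LYP-D3(BJ)/def2-SVP in the gas phase.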